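I look at the drawing before anything else. `C[Se@:3]([CH2:6][C:1](C1CC1)=[CH2:9])=[O:7]>>C[Se:3][O:7][CH2:9][C:1](C1CC1)=[CH2:6]` Se3 carries three groups: a methyl group, the doubly bound O7 and the methylene carbon C6. C6 is joined to C1. C1 bears a cyclopropyl group and the terminal methylene C9. So O7 sits on selenium, and C9 sits two carbons away from selenium.

Now the right-hand side. O7 bridges Se3 and C9. C6 is the terminal methylene on C1. The cyclopropyl group stays on C1, and the methyl group stays on Se3. I read off the changes. C9-O7 forms. C6-Se3 breaks. C1-C6 rises to a double bond. C9-C1 drops to a single bond, and Se3-O7 drops to a single bond. As drawn, from left to right, this step is a [2,3]-sigmatropic rearrangement of an allylic sulfoxide or selenoxide (the Mislow-Evans type). At the saddle point the reacting atoms form a ring of five atoms.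

The saddle point and the minima on both sides were optimised at B3LYP-D3(BJ)/def2-SVP in the gas phase. Every other level is a single point on those structures. Two questions are open. How high is the barrier at each level? How far apart do the levels put it?

The setting, unless another is named: electronic energy, B3LYP-D3(BJ)/def2-SVP, the gas phase, with a barrier measured from the reactant at its lowest located minimum.

I commit to an order by name, one functional after another, and I take the differences before the barriers. In electronic energy in the gas phase, the change from B3LYP-D3(BJ)/def2-SVP to B3LYP/6-31G(d)//B3LYP-D3(BJ)/def2-SVP moves the barrier, counted from the reactant at its lowest located minimum, by 0.7 kcal/mol: the two values count as about the same. The next name adds the dispersion term back. In electronic energy in the gas phase, the change from B3LYP-D3(BJ)/def2-SVP to B3LYP-D3(BJ)/6-31G(d)//B3LYP-D3(BJ)/def2-SVP moves the barrier, counted from the reactant at its lowest located minimum, by 0.1 kcal/mol: the two values count as about the same. Now I go to another functional on another basis set. In electronic energy in the gas phase, the change from B3LYP-D3(BJ)/def2-SVP to PBE0-D3(BJ)/def2-TZVP//B3LYP-D3(BJ)/def2-SVP raises the barrier, counted from the reactant at its lowest located minimum, by 5.0 kcal/mol. I stay on that basis set and change the functional. In electronic energy in the gas phase, the change from B3LYP-D3(BJ)/def2-SVP to ωB97M-V/def2-TZVP//B3LYP-D3(BJ)/def2-SVP raises the barrier, counted from the reactant at its lowest located minimum, by 7.4 kcal/mol. One name remains, and it returns to the basis set of the geometry. In electronic energy in the gas phase, the change from B3LYP-D3(BJ)/def2-SVP to ωB97X-D/def2-SVP//B3LYP-D3(BJ)/def2-SVP raises the barrier, counted from the reactant at its lowest located minimum, by 6.5 kcal/mol.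

That settles the differences. Now I write down the barriers themselves, in the same order. Keeping the structures of the saddle point and of the minima on both sides as B3LYP-D3(BJ)/def2-SVP gave them, the barrier in electronic energy above the reactant at its lowest located minimum in the gas phase is 12.8 kcal/mol at B3LYP-D3(BJ)/def2-SVP, 13.5 kcal/mol at B3LYP/6-31G(d), 12.9 kcal/mol at B3LYP-D3(BJ)/6-31G(d), 17.8 kcal/mol at PBE0-D3(BJ)/def2-TZVP, 20.2 kcal/mol at ωB97M-V/def2-TZVP and 19.3 kcal/mol at ωB97X-D/def2-SVP.

One question remains: what does each level give for the far end of the step? I open with a -16.3 kcal/mol reaction energy at B3LYP-D3(BJ)/def2-SVP in the gas phase, in electronic energy, between the reactant and the product, each at its lowest located minimum. Then comes a -16.7 kcal/mol reaction energy at B3LYP/6-31G(d)//B3LYP-D3(BJ)/def2-SVP in the gas phase, in electronic energy, between the reactant and the product, each at its lowest located minimum. Next I note a -15.3 kcal/mol reaction energy at B3LYP-D3(BJ)/6-31G(d)//B3LYP-D3(BJ)/def2-SVP in the gas phase, in electronic energy, between the reactant and the product, each at its lowest located minimum. After that stands a -8.7 kcal/mol reaction energy at PBE0-D3(BJ)/def2-TZVP//B3LYP-D3(BJ)/def2-SVP in the gas phase, in electronic energy, between the reactant and the product, each at its lowest located minimum. The next entry is a -12.9 kcal/mol reaction energy at ωB97M-V/def2-TZVP//B3LYP-D3(BJ)/def2-SVP in the gas phase, in electronic energy, between the reactant and the product, each at its lowest located minimum. I close with a -17.5 kcal/mol reaction energy at ωB97X-D/def2-SVP//B3LYP-D3(BJ)/def2-SVP in the gas phase, in electronic energy, between the reactant and the product, each at its lowest located minimum.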